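The bonds that have to be made and broken are named by the atom labels of the reaction `C/[C:7]([C:8](=O)[C:6](N)=O)=[CH:3]/[CH3:2]>>C[C:7](=[C:8]=O)[CH:3]=[CH2:2].N[CH:6]=O`. A class here gathers steps in which the same bonds change; in this step a carbon-hydrogen bond forms, a carbon-carbon bond breaks, a carbon-hydrogen bond breaks, two carbon-carbon single bonds become double bonds and a carbon-carbon double bond becomes a single bond; its fellow members are steps that start from one molecule, from two public data sets, recomputed here. Of a structure only the changing bonds, and which of them have an atom in common, decide on membership; 9 non-hydrogen atoms is the largest member's size. The reactant `[CH3:2]/[CH:3]=[C:7](/C)[C:8](=O)[C:6](N)=O` is an alpha-keto amide, with two carbonyl carbons bonded directly to each other. The ketone carbon C8 bears an oxygen and is bonded to C7 on one side and to the amide carbon C6 on the other. C6 bears an oxygen and an amino group. C7 carries a methyl group and is double-bonded to C3, a carbon with one hydrogen. C3 is bonded to the methyl carbon C2, and H2 is one of the three hydrogens on C2. C2-H2 breaks and C6-H2 forms, which hands H2 from the methyl carbon to the amide carbon. C8-C6 breaks, and this parts the amide carbon from the ketone carbon. C2-C3 rises to a double bond, C7-C3 drops to a single bond and C8-C7 rises to a double bond. At the saddle point the reacting atoms form a ring of six atoms. The products are two molecules: the vinyl ketene `[CH2:2]=[CH:3][C:7](C)=[C:8]=O`, with a new terminal methylene group at C2 and a new ketene unit at C7 and C8, and formamide `N[CH:6]=O`, in which C6 now bears the former H2. The two barriers are taken from the minimum at the reactant end of the path; one level serves throughout, B3LYP-D3(BJ)/def2-SVP in the gas phase, for geometries and harmonic frequencies too; in this class one molecule passes through the saddle point. A barrier with zero-point energy is the electronic barrier plus the change in the energy that vibrations retain at absolute zero. -4.5 kcal/mol: that is the correction of this step, whose barrier is 64.8 kcal/mol in electronic energy and 60.3 kcal/mol with zero-point energy. 30 of this class's steps give a median correction of -4.6 kcal/mol; their middle four fifths span -5.7 kcal/mol to -3.9 kcal/mol; the step told here lies inside that range. To estimate a further step of this class, take 4.6 kcal/mol off its electronic barrier and expect to be within 1.1 kcal/mol, as for at least four in five counted steps. Applied here the rule yields 60.2 kcal/mol, the calculation 60.3 kcal/mol; that leaves 0.1 kcal/mol, which is inside the margin.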